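How high is the barrier in the reaction below, and where on its path does the transition state lie?

That is a good question to take slowly, starting from the drawing: `COC(=O)C[N:3](C)C.[CH3:2][F:1]>>COC(=O)C[N+:3](C)(C)[CH3:2].[F-:1]`. Look at what sits around the reacting atoms. N3 is a neutral nitrogen that carries two methyl groups and a methylene group, and that methylene bears the ester group. C2 is the carbon of a methyl group, and its fourth bond goes to F1. On the right-hand side N3 carries a formal positive charge and four carbon substituents, one of them C2, while F1 stands alone as fluoride with a negative charge. N3-C2 forms and C2-F1 breaks, and those are the only two bonds that change.

The step drawn here, read from left to right, is a Menshutkin reaction (an amine with an alkyl halide).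

Before any number, here is what a forecaster expected from these structures alone. The forecaster reasoned that the strong bond to fluorine would make fluoride a poor leaving group. It reasoned that the ester group would make the lone pair on N3 somewhat less available. The forecaster concluded that both effects would push the barrier up. The forecaster argued that a poor leaving group and charge separation from neutral partners should bring the transition state late on the path. The forecaster expected the two bond changes to be coupled and to run together. It pictured one stage through one transition state.

Now to the calculation. Two conventions come along with it. Unless something else is named, an energy here is an electronic energy at B3LYP-D3(BJ)/ma-def2-SVP (with p functions on hydrogen) in a conductor-like polarizable continuum model of acetonitrile, and a barrier is counted from the complex of the two partners; the geometries were optimised in that medium too. Charges are IAO charges and bond orders are Wiberg bond orders in the IAO basis.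

With that in hand, take the three atoms N3, C2 and F1. 6% into the stretch of the path in which the bonds change, the electronic energy at B3LYP-D3(BJ)/ma-def2-SVP (with p functions on hydrogen) in a conductor-like polarizable continuum model of acetonitrile stands at 6.4 kcal/mol above the complex of the two partners; N3-C2 is 2.39 Å long (bond order 0.09), C2-F1 is 1.48 Å long (0.77).

Where does the transition state lie? The transition state lies at 45% of the stretch of the path in which the bonds change. The blind forecast that the transition state would be late does not hold: judged by how far the bond changes have come, the transition state is central.

And how high does the saddle point stand? The climb comes out as a barrier of 18.4 kcal/mol in electronic energy above the complex of the two partners at B3LYP-D3(BJ)/ma-def2-SVP (with p functions on hydrogen) in a conductor-like polarizable continuum model of acetonitrile. Beside that value stands a barrier of 23.4 kcal/mol in electronic energy above the complex of the two partners at ωB97M-V/def2-TZVP//B3LYP-D3(BJ)/ma-def2-SVP (with p functions on hydrogen) in a conductor-like polarizable continuum model of acetonitrile. For the height itself, the blind forecast of 32.0 kcal/mol for the barrier in electronic energy above the complex of the two partners at B3LYP-D3(BJ)/ma-def2-SVP (with p functions on hydrogen) in a conductor-like polarizable continuum model of acetonitrile lies 13.6 kcal/mol over the calculated value.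

Turning to the sequence of the two bonds, the blind forecast that the two bonds would change together along the path is left without a verdict here. The forecast that the path would run in one stage holds: along the path the bonds change in one stage.

Further along the path, the same atoms N3, C2 and F1 come back into view. 97% into the stretch of the path in which the bonds change, the electronic energy at B3LYP-D3(BJ)/ma-def2-SVP (with p functions on hydrogen) in a conductor-like polarizable continuum model of acetonitrile stands at 0.5 kcal/mol above the complex of the two partners; N3-C2 is 1.55 Å long (bond order 0.88), C2-F1 is 2.34 Å long (0.05). The point at 97% of that stretch is not the path's end: its energy stands 10.0 kcal/mol above the minimum at the product end of the path. The calculation gives a -9.5 kcal/mol reaction energy in electronic energy between the minima at the two ends of the path at B3LYP-D3(BJ)/ma-def2-SVP (with p functions on hydrogen) in a conductor-like polarizable continuum model of acetonitrile.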